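I start from the drawing: `CC(=O)O[C:3]1=[CH:8][C:2](=O)[C@H:7]1C#N>>CC(=O)O/[C:3]([CH:8]=[C:2]=O)=[CH:7]\C#N`. On the left I see a four-membered ring. Its atoms are C3, C8, C2 and C7. C2 carries the ketone oxygen. C7 carries the cyano group and one hydrogen. C3 carries the oxygen of the acetate ester, and C8 carries a hydrogen. On the right the ring is gone. C2-C7 breaks. C2-C8 rises to a double bond. C3-C7 rises to a double bond. C8-C3 drops to a single bond.

The step drawn here, read from left to right, is an electrocyclic ring opening of a cyclobutenone to a vinylketene.

Now I ask what the barrier of this step is. Which number do I call the barrier? Does it stay put when I change the kind of energy? Does it stay put when I change the method? And where does the path end?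

I fix my convention now: barriers are counted from the minimum at the reactant end of the path; unless something else is named they are given in electronic energy, in the gas phase, at ωB97M-V/def2-TZVP//B3LYP-D3(BJ)/def2-SVP. On that footing the calculation has a 19.6 kcal/mol barrier in electronic energy above the minimum at the reactant end of the path at ωB97M-V/def2-TZVP//B3LYP-D3(BJ)/def2-SVP in the gas phase.

I go through the kinds of energy one at a time. Zero-point energy is the vibrational energy a molecule keeps even in its lowest vibrational state. With that term I get an 18.1 kcal/mol barrier in electronic energy with zero-point energy above the minimum at the reactant end of the path at ωB97M-V/def2-TZVP//B3LYP-D3(BJ)/def2-SVP in the gas phase. Enthalpy is next, and I write down an 18.1 kcal/mol barrier in enthalpy above the minimum at the reactant end of the path at ωB97M-V/def2-TZVP//B3LYP-D3(BJ)/def2-SVP in the gas phase. Then I take free energy in the harmonic treatment, which brings me to an 18.1 kcal/mol barrier in free energy (harmonic, 1 atm) above the minimum at the reactant end of the path at ωB97M-V/def2-TZVP//B3LYP-D3(BJ)/def2-SVP in the gas phase. I turn to the low modes and arrive at an 18.1 kcal/mol barrier in free energy (low modes after Grimme, 1 atm) above the minimum at the reactant end of the path at ωB97M-V/def2-TZVP//B3LYP-D3(BJ)/def2-SVP in the gas phase. Now I change the standard state and note an 18.1 kcal/mol barrier in free energy (low modes after Grimme, 1 M) above the minimum at the reactant end of the path at ωB97M-V/def2-TZVP//B3LYP-D3(BJ)/def2-SVP in the gas phase. The harmonic treatment in that standard state comes to an 18.1 kcal/mol barrier in free energy (harmonic, 1 M) above the minimum at the reactant end of the path at ωB97M-V/def2-TZVP//B3LYP-D3(BJ)/def2-SVP in the gas phase.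

Next I hold the structures still and change only the method. With the saddle point and the minima on both sides kept as optimised at B3LYP-D3(BJ)/def2-SVP, the barrier in electronic energy above the minimum at the reactant end of the path in the gas phase comes to 15.5 kcal/mol at B3LYP-D3(BJ)/def2-SVP, 15.6 kcal/mol at B3LYP-D3(BJ)/6-31G(d), 18.8 kcal/mol at M06-2X/def2-TZVP, 18.5 kcal/mol at PBE0-D3(BJ)/def2-SVP and 19.6 kcal/mol at ωB97M-V/def2-TZVP.

I take the shifts one by one, each against the method of the geometry. I start with one functional and another basis. In electronic energy in the gas phase, the change from B3LYP-D3(BJ)/def2-SVP to B3LYP-D3(BJ)/6-31G(d)//B3LYP-D3(BJ)/def2-SVP moves the barrier, counted from the minimum at the reactant end of the path, by 0.1 kcal/mol, which counts as about the same. Then I change both functional and basis. In electronic energy in the gas phase, the change from B3LYP-D3(BJ)/def2-SVP to M06-2X/def2-TZVP//B3LYP-D3(BJ)/def2-SVP raises the barrier, counted from the minimum at the reactant end of the path, by 3.4 kcal/mol. Now I change the functional alone. In electronic energy in the gas phase, the change from B3LYP-D3(BJ)/def2-SVP to PBE0-D3(BJ)/def2-SVP//B3LYP-D3(BJ)/def2-SVP raises the barrier, counted from the minimum at the reactant end of the path, by 3.0 kcal/mol.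

Last comes the surrounding medium. I begin with the nonpolar-named case as the calculation has it. Going from the gas phase to a conductor-like polarizable continuum model of toluene at B3LYP-D3(BJ)/def2-SVP, in electronic energy, moves the barrier, counted from the minimum at the reactant end of the path, by 0.5 kcal/mol, which counts as about the same. I move to the other solvent with the same kind of model. Going from the gas phase to a conductor-like polarizable continuum model of acetonitrile at B3LYP-D3(BJ)/def2-SVP, in electronic energy, moves the barrier, counted from the minimum at the reactant end of the path, by 0.8 kcal/mol, which counts as about the same. I keep that solvent and switch the model. Going from the gas phase to the SMD (solvation model based on density) continuum model of acetonitrile at B3LYP-D3(BJ)/def2-SVP, in electronic energy, raises the barrier, counted from the minimum at the reactant end of the path, by 1.4 kcal/mol.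

Where does the step lead? The path has a reaction energy of -1.5 kcal/mol in electronic energy between the minima at the two ends of the path at ωB97M-V/def2-TZVP//B3LYP-D3(BJ)/def2-SVP in the gas phase. The calculation also finds a reaction energy of -5.3 kcal/mol in electronic energy between the minima at the two ends of the path at B3LYP-D3(BJ)/def2-SVP in the gas phase.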